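A: Both paths start from one molecule, `CO[C:4]1=[N:1][C@H:2](C2OCCO2)[CH2:3]1`, and both open the same ring. It is a four-membered ring of N1, C2, C3 and C4. The methoxy group stands on C4, the dioxolane ring on C2, and C3 is the methylene carbon between C2 and C4.

B: Which bonds change when it opens?

A: C3-C2 breaks. C3-C4 rises to a double bond, N1-C2 rises to a double bond, and C4-N1 drops to a single bond. C3 becomes the methylene end of an open chain, C4 keeps its methoxy group, and C2 keeps its hydrogen and the dioxolane ring. Written out, one path is `CO[C:4]1=[N:1][C@H:2](C2OCCO2)[CH2:3]1>>CO[C:4](/[N:1]=[CH:2]/C1OCCO1)=[CH2:3]` and the other is `CO[C:4]1=[N:1][C@H:2](C2OCCO2)[CH2:3]1>>CO[C:4](/[N:1]=[CH:2]\C1OCCO1)=[CH2:3]`.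

B: Those two lines carry the same four bonds. Where is the fork, then?

A: At the new double bond. The E-imine path gives `[CH2:3]=[C:4](/[N:1]=[CH:2]/C1OCCO1)OC`, with C4 and the dioxolane ring on opposite sides of N1-C2. The Z-imine path gives `C=C(/N=C\C1OCCO1)OC`, with the two on a common side.

B: Then the list of bonds cannot tell them apart, and the name of the product is all we have. I want three things. How high is the barrier on each path? What do the products come to against the reactant? And what differs between the two transition states, if anything?

A: Take the barriers. Barriers are counted from the reactant at its lowest located minimum; unless something else is named they are given in electronic energy, in the gas phase, at ωB97M-V/def2-TZVP//B3LYP-D3(BJ)/def2-SVP.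

B: Both paths share that reactant, then. What are the two numbers?

A: In the calculation, from the Z-imine path to the E-imine path the barrier in electronic energy above the reactant at its lowest located minimum at ωB97M-V/def2-TZVP//B3LYP-D3(BJ)/def2-SVP in the gas phase goes down by 2.0 kcal/mol, from 43.4 kcal/mol to 41.4 kcal/mol.

B: And the verdict on the pair?

A: The E-imine path is favoured over the Z-imine path, of the paths computed.

B: Now the two sides of the step. How do the open chains stand against the ring?

A: For the ring opening as a whole, the reaction energy in electronic energy between the separate, relaxed molecules of the two sides at ωB97M-V/def2-TZVP//B3LYP-D3(BJ)/def2-SVP in the gas phase on the E-imine path, 9.1 kcal/mol, is lower than that on the Z-imine path, 12.8 kcal/mol.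

B: Where along each path does the saddle point stand?

A: The transition state is central in both paths.

B: Then to the atoms of the breaking bond. What charge do they carry there?

A: By bond order is meant the Wiberg bond order in the IAO basis, by charge the IAO charge, at B3LYP-D3(BJ)/def2-SVP. Start with C3, the methylene carbon. The charge on C3 at the Z-imine transition state, -0.38 e, and that at the E-imine transition state, -0.39 e, are about the same.

B: And C2, the carbon with the dioxolane ring?

A: The E-imine transition state has 0.04 e on C2 at the E-imine transition state, and the Z-imine transition state has 0.06 e on C2 at the Z-imine transition state.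

B: One check remains. What do the barriers look like at the level used for the geometries?

A: There, the barrier in electronic energy above the reactant at its lowest located minimum at B3LYP-D3(BJ)/def2-SVP in the gas phase on the E-imine path, 38.1 kcal/mol, is lower than that on the Z-imine path, 40.7 kcal/mol.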